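The bonds that change carry their labels in `CC(=O)c1ccc([C:8](/[CH:5]=[CH:6]\[CH:3]=[CH2:4])=[CH2:2])cc1>>CC(=O)c1ccc([C:8]2=[CH:5][CH:6]=[CH:3][CH2:4][CH2:2]2)cc1`: C4-C2 forms, and nothing is drawn as breaking. The other drawn changes are changes of order. C3-C6 rises to a double bond, and C5-C8 rises to a double bond. C4-C3 drops to a single bond, C6-C5 drops to a single bond, and C8-C2 drops to a single bond. The benzene ring with its acetyl group stands on C8 and is drawn alike on both sides. Six carbons, C2, C8, C5, C6, C3 and C4, make up the new ring of the product.

As drawn, from left to right, this step is a 6 pi electrocyclic ring closure.

Any barrier for this step is a barrier at some level, and a sceptic asks at once where the structures come from. The saddle point and the minima on both sides were optimised at B3LYP-D3(BJ)/def2-SVP, and each other level here is a single point on those geometries. What does going to B3LYP/6-31G(d) do to the barrier? What does going to B3LYP-D3(BJ)/def2-TZVP do? And what does going to ωB97X-D/def2-TZVP do? One convention has to stand before any energy: unless something else is named, barriers are counted from the reactant at its lowest located minimum and given in electronic energy, in the gas phase, at B3LYP-D3(BJ)/def2-SVP.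

Start with B3LYP/6-31G(d). As the calculation has it, in electronic energy in the gas phase, the change from B3LYP-D3(BJ)/def2-SVP to B3LYP/6-31G(d)//B3LYP-D3(BJ)/def2-SVP moves the barrier, counted from the reactant at its lowest located minimum, by 0.4 kcal/mol: the two values count as about the same. Next comes B3LYP-D3(BJ)/def2-TZVP, which keeps the functional and takes another basis set. The calculation has it that in electronic energy in the gas phase, the change from B3LYP-D3(BJ)/def2-SVP to B3LYP-D3(BJ)/def2-TZVP//B3LYP-D3(BJ)/def2-SVP moves the barrier, counted from the reactant at its lowest located minimum, by 1.0 kcal/mol: the two values count as about the same. That leaves ωB97X-D/def2-TZVP, with another functional on that basis set. On these geometries, in electronic energy in the gas phase, the change from B3LYP-D3(BJ)/def2-SVP to ωB97X-D/def2-TZVP//B3LYP-D3(BJ)/def2-SVP raises the barrier, counted from the reactant at its lowest located minimum, by 3.3 kcal/mol.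

The shifts are in hand, and the sceptic now asks for the values they belong to. What are the barriers themselves? The barrier in electronic energy above the reactant at its lowest located minimum in the gas phase, always with the saddle point and the minima on both sides as optimised at B3LYP-D3(BJ)/def2-SVP, comes to 24.0 kcal/mol at B3LYP-D3(BJ)/def2-SVP, 24.4 kcal/mol at B3LYP/6-31G(d), 25.0 kcal/mol at B3LYP-D3(BJ)/def2-TZVP and 27.3 kcal/mol at ωB97X-D/def2-TZVP.

One question remains: where does the product stand against the reactant, level by level? The geometry's own level comes with a reaction energy of -21.9 kcal/mol at B3LYP-D3(BJ)/def2-SVP in the gas phase, in electronic energy, between the reactant and the product, each at its lowest located minimum. The single point in the same order of levels brings a reaction energy of -21.7 kcal/mol at B3LYP/6-31G(d)//B3LYP-D3(BJ)/def2-SVP in the gas phase, in electronic energy, between the reactant and the product, each at its lowest located minimum. Then comes a reaction energy of -18.4 kcal/mol at B3LYP-D3(BJ)/def2-TZVP//B3LYP-D3(BJ)/def2-SVP in the gas phase, in electronic energy, between the reactant and the product, each at its lowest located minimum. The calculation closes the series with a reaction energy of -22.7 kcal/mol at ωB97X-D/def2-TZVP//B3LYP-D3(BJ)/def2-SVP in the gas phase, in electronic energy, between the reactant and the product, each at its lowest located minimum.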